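`[CH2:1]=[CH:4][CH:5]=[CH2:9].COc1ccccc1[CH:2]=[O:6]`

One hydrogen on the end carbon C9 of the diene is swapped for a chlorine; the aldehyde and everything else stay as they are. The hydrogen member runs `[CH2:1]=[CH:4][CH:5]=[CH2:9].COc1ccccc1[CH:2]=[O:6]>>COc1ccccc1[C@H:2]1[CH2:1][CH:4]=[CH:5][CH2:9][O:6]1`, and the chloro member runs `Cl/[CH:9]=[CH:5]/[CH:4]=[CH2:1].COc1ccccc1[CH:2]=[O:6]>>COc1ccccc1[C@@H:2]1[CH2:1][CH:4]=[CH:5][C@@H:9](Cl)[O:6]1`.

Read the drawings atom by atom. C1, the unsubstituted end of the diene, forms a new bond to the aldehyde carbon C2. C9, at the other end, forms a new bond to the aldehyde oxygen O6. The ring that closes in the product has six atoms, five carbons and one oxygen. C4-C5 rises to a double bond, while C1-C4 and C5-C9 drop to single bonds, and C2-O6 drops to a single bond as well. The chlorine stands directly on a reacting atom: C9 gains a bond to O6 and keeps its chlorine in the product.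

What does that one swap do to the barrier? Energies need a footing: unless something else is named, an energy here is an electronic energy at ωB97M-V/def2-TZVP on geometries from B3LYP-D3(BJ)/def2-SVP in the gas phase and a barrier is counted from the separated molecules. In the calculation, going from the hydrogen member to the chloro member lowers the barrier in electronic energy above the separated molecules at ωB97M-V/def2-TZVP//B3LYP-D3(BJ)/def2-SVP in the gas phase by 1.2 kcal/mol, from 26.7 kcal/mol to 25.5 kcal/mol.

Now to the transition state of each member, which is exo, with the reacting atoms in a ring of six atoms. By bond order is meant the Wiberg bond order in the IAO basis, at B3LYP-D3(BJ)/def2-SVP. The chlorine stands on C9. The bond to start with is C9-O6: how far has it come at the transition state? In the calculation, the share of its change in bond order that C9-O6 has made at the transition state of the hydrogen member, 44%, is larger than that at the transition state of the chloro member, 38%.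

C1-C2 lies at the opposite end of the diene from the chlorine. How far has that bond come, and where does the mean of the two new bonds stand? Here the two members are about the same in the mean share of their change in bond order that the two forming bonds have made and the share of its change in bond order that C1-C2 has made, all at the transition state. Taking the hydrogen member by itself, at the transition state of the hydrogen member, C9-O6 and C1-C2 are about equally far along.

How evenly do the two new bonds change in each member? Setting the two transition states side by side, the synchronicity at the transition state of the chloro member, 0.91, is smaller than that at the transition state of the hydrogen member, 0.99. And where on the path does the saddle point stand? The transition state is central in both members.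

Where does each step end, once the ring is closed? With the product in hand, the reaction energy in electronic energy between the separate, relaxed molecules of the two sides at ωB97M-V/def2-TZVP//B3LYP-D3(BJ)/def2-SVP in the gas phase for the chloro member, -30.1 kcal/mol, is lower than that for the hydrogen member, -24.9 kcal/mol.

Finally back to the barriers, where in the calculation the barrier in electronic energy above the separated molecules at B3LYP-D3(BJ)/def2-SVP in the gas phase for the hydrogen member, 21.6 kcal/mol, and that for the chloro member, 21.0 kcal/mol, are about the same.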